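Five atoms make the ring I have to follow, and I read them off the cyclopropyl member: `N#C[C:8]#[N+:2][O-:5].CC(C)(C)[C:3](C1CC1)=[S:6]>>CC(C)(C)[C@:3]1(C2CC2)[O:5][N:2]=[C:8](C#N)[S:6]1`. The ethyl member carries the same labels: `N#C[C:8]#[N+:2][O-:5].CC[C:3](C(C)(C)C)=[S:6]>>CC[C@@:3]1(C(C)(C)C)[O:5][N:2]=[C:8](C#N)[S:6]1`. I walk round the ring. C8 carries the cyano group and is joined to N2, and N2 is joined to O5. That is one partner, `N#C[C:8]#[N+:2][O-:5]`, the same in both members. On the other side stand C3 and S6, joined by a double bond. C3 carries a tert-butyl group in both members. Two bonds form and close the ring: C8-S6 and O5-C3. S6-C3 drops to a single bond, and N2-C8 drops from a triple to a double bond.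

Now the one change. The cyclopropyl member has a cyclopropyl group on C3. The ethyl member has an ethyl group there. Nothing else differs. C3 is a ring atom and receives the new bond O5-C3. The change sits directly on a reacting atom. S6 is the neighbour of C3, and C8-S6 starts from that neighbour.

I write down what is open. How high is the barrier in each member? What does O5-C3 look like at each transition state? What about C8-S6? Where does each member end up?

I need energies now. Unless the sentence names something else, read every energy as electronic energy at ωB97M-V/def2-TZVP on geometries from B3LYP-D3(BJ)/def2-SVP in the gas phase and every barrier as measured from the separated molecules. The barrier comes first. From the ethyl member to the cyclopropyl member the barrier in electronic energy above the separated molecules at ωB97M-V/def2-TZVP//B3LYP-D3(BJ)/def2-SVP in the gas phase goes up by 1.4 kcal/mol, from 5.0 kcal/mol to 6.4 kcal/mol.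

Next I look at each transition state. By bond order is meant the Wiberg bond order in the IAO basis, at B3LYP-D3(BJ)/def2-SVP. Where on the path does each saddle point lie? The transition state is early in both members.

I take O5-C3 now, the bond that ends on the changed carbon. In the optimised structures, O5-C3 at the transition state of the ethyl member, 2.45 Å, is shorter than that bond at the transition state of the cyclopropyl member, 2.50 Å.

Then C8-S6, the bond at S6, and the progress of both new bonds. The two members are about the same in the C8-S6 distance, the share of its change in bond order that C8-S6 has made and the share of its change in bond order that O5-C3 has made, all at the transition state.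

That leaves the end of the step, with the ring closed and S6-C3 a single bond. For the two products, the reaction energy in electronic energy between the separate, relaxed molecules of the two sides at ωB97M-V/def2-TZVP//B3LYP-D3(BJ)/def2-SVP in the gas phase for the cyclopropyl member, -46.4 kcal/mol, is higher than that for the ethyl member, -49.6 kcal/mol.

One last look at the two barriers, this time from the method that made the geometries. The barrier in electronic energy above the separated molecules at B3LYP-D3(BJ)/def2-SVP in the gas phase for the ethyl member, 1.8 kcal/mol, and that for the cyclopropyl member, 2.8 kcal/mol, are about the same.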